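`O=[c:8]1[o:9][c:1](-c2cccc(-c3cccc(C(F)(F)F)c3)c2)[n:2][s:6]1`

Student: What leaves this ring, and what stands on each side of the step?

Tutor: Begin with the groups at the reacting atoms. C1 carries a benzene ring, and that ring bears, meta to C1, a second benzene ring with a trifluoromethyl group in a meta position of its own. C8 carries an exocyclic carbonyl oxygen. N2 and S6 carry no substituent. The step as drawn: `O=[c:8]1[o:9][c:1](-c2cccc(-c3cccc(C(F)(F)F)c3)c2)[n:2][s:6]1>>O=[C:8]=[O:9].FC(F)(F)c1cccc(-c2cccc([C:1]#[N+:2][S-:6])c2)c1`.

The step drawn here, read from left to right, is a loss of carbon dioxide from a 1,3,4-oxathiazol-2-one to a nitrile sulfide.

The left side holds one molecule, with no formal charges, whose five-membered ring contains one sulfur, one nitrogen, one oxygen and two carbons. Within that ring, O9 bridges C8 and C1, while S6 bridges C8 and N2. Written with localised bonds, C1-N2 is a double bond and C8-O9 a single bond.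

Two bonds break: C1-O9 and S6-C8. No bond forms between atoms that were apart on the left side, and the five-membered ring is gone on the right side, which holds two molecules.

One of them is carbon dioxide, in which C8 holds O9 and the former carbonyl oxygen, each by a double bond. The other is the nitrile sulfide, an open chain of C1, N2 and S6 attached to the biaryl group at C1. Its C1-N2 link is drawn as a triple bond. S6 is now a terminal atom, bonded to N2 alone. The drawing puts a formal positive charge on N2 and a formal negative charge on S6.

Each reaction energy is the difference between the separate, relaxed molecules of the two sides: what the product side has, less what the reactant side has; energies, geometries and harmonic frequencies alike come from B3LYP-D3(BJ)/def2-SVP, gas phase; the class is one in which one molecule becomes two; 298.15 K, every species an ideal gas at 1 atm.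

This step's reaction energy is 14.9 kcal/mol in electronic energy and 0.6 kcal/mol in free energy: a correction of -14.3 kcal/mol.

-13.0 kcal/mol is the entropy term by itself: splitting one molecule into two trades vibration for translation and rotation; beside the entropy term stands -1.3 kcal/mol of zero-point energy and thermal enthalpy.

Whatever the class, over 8,144 computed steps in which one molecule becomes two, the largest with 24 non-hydrogen atoms, the middle one of the corrections is -15.1 kcal/mol; four in five stay between -17.1 kcal/mol and -13.3 kcal/mol; so a step of no known class is estimated by its electronic reaction energy less 15.1 kcal/mol, with 2.0 kcal/mol as the margin. The margin is too narrow for some kinds of splitting, though, which take off about 18 kcal/mol.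

The 261 steps counted for this class have their median correction at -14.0 kcal/mol, and four in five of the corrections lie between -14.4 kcal/mol and -13.8 kcal/mol; the step told here stands inside that range.

For a further step of the class: take 14.0 kcal/mol off its electronic reaction energy to obtain the one in free energy; margin 0.4 kcal/mol, that range's farthest reach from its median; what the margin covers is the correction's spread, not the error of a reaction energy.

For this step the coarser estimate is -0.2 kcal/mol, the computed value 0.6 kcal/mol: 0.8 kcal/mol away, inside the coarser rule's margin of 2.0 kcal/mol.

With the class known, 14.9 kcal/mol less 14.0 kcal/mol comes to 0.9 kcal/mol, which leaves 0.3 kcal/mol to the computed 0.6 kcal/mol, inside the class's margin of 0.4 kcal/mol; here the class's rule comes nearer.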